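Student: How high is the barrier when the ring of `Cc1nnn(N)c1N` opens to `CC(=[N+]=[N-])/C(N)=N/N`, and how well could one have guessed it from the drawing alone?

A good way to answer is to follow somebody who tried. The forecaster could see the two structures, the list of bonds that change, and the level and medium of the calculation. It saw no energy, no distance and no bond order. With labels the step is `C[c:5]1[n:7][n:6][n:9](N)[c:8]1N>>C[C:5](=[N+:7]=[N-:6])/[C:8](N)=[N:9]/N`.

Start with what the drawing says. The reactant is a ring of five atoms, C5, N7, N6, N9 and C8. C5 carries a methyl group, C8 an amino group, and N9 a second amino group. In the product the ring is open. N9-N6 breaks, and no new bond is drawn anywhere. N7 and N6 end up as a diazo group on C5. N9-C8 rises to a double bond, and N9 keeps its amino group.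

Now the forecast. The forecaster reasoned that the amino group on C8 would feed electron density toward N9 while the ring bond stretches. It thought that the amino group on N9 would help in the same way, and that the methyl group on C5 would help the diazo carbon only mildly. The forecaster expected these groups to make the opening cheaper than in a bare ring of this kind. It also expected the open product to lie above the ring in energy, since the stabilisation of the closed ring would be given up. From that the forecaster concluded that the transition state should look like the product, with N9-N6 considerably stretched. For the barrier it expected a value toward the bottom of the range that it held to be typical of such openings.

Then the calculation. For the geometry it gives an N9-N6 distance of 1.36 Å at the reactant end of the path and an N9-N6 distance of 2.28 Å at the transition state. A word on terms: by bond order is meant the Wiberg bond order in the IAO basis, by charge the IAO charge, at B3LYP-D3(BJ)/def2-SVP. The saddle point shows a bond order of 0.27 for N9-N6 at the transition state and a bond order of 1.56 for N9-C8. On the breaking bond, N9-N6 has covered 80% of the way to its product bond order. The calculation also finds that the path has a single stage.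

The energies need a convention: the level is ωB97M-V/def2-TZVP//B3LYP-D3(BJ)/def2-SVP in the gas phase and the energies are given in electronic energy, unless something else is named; a barrier is counted from the minimum at the reactant end of the path. For the climb the calculation gives a barrier of 30.0 kcal/mol in electronic energy above the minimum at the reactant end of the path at ωB97M-V/def2-TZVP//B3LYP-D3(BJ)/def2-SVP in the gas phase. For the whole step it gives a reaction energy of 19.4 kcal/mol in electronic energy between the minima at the two ends of the path at ωB97M-V/def2-TZVP//B3LYP-D3(BJ)/def2-SVP in the gas phase.

Now the guesses, one at a time. On the barrier: the blind forecast of 29.0 kcal/mol for the barrier in electronic energy above the minimum at the reactant end of the path at ωB97M-V/def2-TZVP//B3LYP-D3(BJ)/def2-SVP in the gas phase came out 1.0 kcal/mol too low, which counts as a hit. On the place of the saddle point along the path: the blind forecast that the transition state would be late holds: this is a late transition state. On the length of the breaking bond: the blind forecast of 1.98 Å for N9-N6 at the transition state came out 0.30 Å too short.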